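`O=[C:1]1[N:8](COC(F)(F)F)[C:6](=O)[N:4]1COC(F)(F)F`

A: Groups first. N4 and N8 each carry a methylene group that leads through oxygen to a trifluoromethyl group, and C1 and C6 each carry a carbonyl oxygen. The step as drawn is `O=[C:1]1[N:8](COC(F)(F)F)[C:6](=O)[N:4]1COC(F)(F)F>>O=[C:1]=[N:8]COC(F)(F)F.O=[C:6]=[N:4]COC(F)(F)F`. The step drawn here, read from left to right, is an uncatalysed gas-phase cycloreversion of an isocyanate dimer (a 1,3-diazetidine-2,4-dione).

B: Which bonds go, and what is left of the ring?

A: C1-N4 and N8-C6 break. N8-C1 and N4-C6 each rise to a double bond. Both fragments are drawn alike, `O=C=NCOC(F)(F)F`.

B: What would someone expect from the structures alone?

A: The forecaster reasoned that the two breaking bonds were related by a twofold axis. It concluded that nothing in the structure singled out either one, so the two should lengthen in step.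

B: And the shape of the path?

A: The forecaster argued that the nitrogen lone pairs could take part in the electron shift, so a single transition state should carry the change. It expected one concerted stage.

B: Where on the way should the saddle point sit?

A: The forecaster assumed that the ring opening would cost energy, and it reasoned that the saddle point should resemble the products. It expected a late saddle with the ring bonds already long. The forecaster guessed a figure for the barrier too.

B: Then on to the calculation. What are the terms?

A: Unless something else is named, an energy here is an electronic energy at B3LYP-D3(BJ)/def2-SVP in the gas phase, and a barrier is counted from the minimum at the reactant end of the path. The bond orders are of Wiberg's kind, in the IAO basis.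

B: Where does the transition state lie?

A: The transition state comes at 64% of the stretch of the path in which the bonds change.

B: What do N8-C6 and C1-N4 look like at that place on the path?

A: At 64% of the stretch of the path in which the bonds change the electronic energy at B3LYP-D3(BJ)/def2-SVP in the gas phase is 38.1 kcal/mol above the minimum at the reactant end of the path, with N8-C6 at 1.75 Å (bond order 0.49), C1-N4 at 2.31 Å (0.13).

B: And the position of that saddle point on the way?

A: The blind forecast that the transition state would be late holds: judged by how far the bond changes have come at the transition state, 69% on average (under 40% early, over 60% late), the transition state is late; the per cent of the stretch says where it lies on the way, which is another measure.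

B: Do the two bonds change together or one after the other?

A: The blind forecast that the two bonds would change together along the path does not hold: along the path C1-N4 changes before N8-C6. C1-N4 is half changed at 37% of the stretch of the path in which the bonds change, and N8-C6 is half changed at 64% of that stretch.

B: How many stages does the path have?

A: The blind forecast that the path would run in one stage holds: along the path the bonds change in one stage.

B: How high is the climb to that transition state?

A: The climb comes out as a barrier of 38.0 kcal/mol in electronic energy above the minimum at the reactant end of the path at ωB97M-V/def2-TZVP//B3LYP-D3(BJ)/def2-SVP in the gas phase. Beside it stands a barrier of 38.1 kcal/mol in electronic energy above the minimum at the reactant end of the path at B3LYP-D3(BJ)/def2-SVP in the gas phase. The blind forecast of 37.0 kcal/mol for the barrier in electronic energy above the minimum at the reactant end of the path at B3LYP-D3(BJ)/def2-SVP in the gas phase came out 1.1 kcal/mol too low, which counts as a hit.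

B: What do N8-C6 and C1-N4 show further along the path?

A: At 99% of the stretch of the path in which the bonds change the electronic energy at B3LYP-D3(BJ)/def2-SVP in the gas phase is 26.5 kcal/mol above the minimum at the reactant end of the path, with N8-C6 at 2.22 Å (bond order 0.09), C1-N4 at 2.64 Å (0.01). The point at 99% of that stretch is not the path's end: its energy stands 16.9 kcal/mol above the minimum at the product end of the path. The calculation gives a 9.6 kcal/mol reaction energy in electronic energy between the minima at the two ends of the path at B3LYP-D3(BJ)/def2-SVP in the gas phase.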